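Question: in `CC(C)(Cl)[C:5]#[CH:1].C[S:2][OH:8]>>CC(C)(Cl)[C:5](=[CH2:1])[S@@:2](C)=[O:8]`, what happens at C1-H8, C5-S2 and O8-H8, and what stands on each side of the step?

The step drawn here, read from left to right, is a syn addition of a sulfenic acid to an alkyne over five centres, giving the vinyl sulfoxide.

C1-H8 and C5-S2 are the new bonds of the product side, and O8-H8 is the bond that is gone. The left side holds two molecules. One is a terminal alkyne: C1 is its end carbon, with one hydrogen of its own, and C5 carries a tertiary carbon bearing chlorine and two methyl groups. The other is methanesulfenic acid, with a methyl group on S2 and H8 on O8. The right side holds one molecule, the vinyl sulfoxide. In it C1 is a methylene end, with the former H8 as its second hydrogen, and S2 stands on C5. C1-C5 is drawn as a double bond where the alkyne has a triple bond. The sulfur-oxygen link, single in the acid, is drawn double, and S2 is drawn as a stereocentre of one configuration.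

The level is B3LYP-D3(BJ)/def2-SVP in the gas phase, for geometries and harmonic frequencies too; both reaction energies are differences between the separate, relaxed molecules of the two sides, product side less reactant side; throughout this class two molecules become one. This step has an electronic reaction energy of -28.2 kcal/mol; with zero-point energy it stands at -25.4 kcal/mol: a correction of +2.8 kcal/mol. The correction is a change in zero-point energy, the energy that every vibration keeps even at absolute zero: one molecule made from two has more vibrations than the two had together. Whatever the class, over 22,029 computed steps in which two molecules become one, the largest with 28 non-hydrogen atoms, +4.5 kcal/mol is the median correction, and from +3.4 kcal/mol to +5.6 kcal/mol lie four in five; without a class to go by, the estimate is the electronic reaction energy plus 4.5 kcal/mol, give or take 1.1 kcal/mol. That margin comes from the classes counted, most of them cycloadditions, and holds less often outside them. Narrowed to this class (289 counted steps) the median correction is +2.9 kcal/mol and four in five fall between +2.7 kcal/mol and +3.1 kcal/mol; this step's own correction lies inside that range. On a further step of the class the estimate of the reaction energy with zero-point energy is its electronic reaction energy plus 2.9 kcal/mol, give or take 0.2 kcal/mol, that range's farthest reach from its median; both margins are on the correction between the two kinds of energy, neither on the level's own error. For this step the coarser estimate is -23.7 kcal/mol, the computed value -25.4 kcal/mol: 1.7 kcal/mol away, outside the coarser rule's margin of 1.1 kcal/mol. With the class's median instead, -28.2 kcal/mol plus 2.9 kcal/mol makes -25.3 kcal/mol, 0.1 kcal/mol away from the computed -25.4 kcal/mol, inside the class's margin of 0.2 kcal/mol; here the class's rule comes nearer.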